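How close can someone come to the barrier and the transition state of this step with nothing but the structures to go on?

Let us begin with what the forecaster could see and what it could not. It saw the structures, the bonds that change, the level, the medium and the question. Every number of the calculation was hidden from it. You and I can stand in the same place, so here is the step as drawn: `ClC(Cl)(Cl)[C:9](=[NH:7])[O:4][CH2:1]/[CH:6]=[CH:8]/C1CCC1>>ClC(Cl)(Cl)[C:9]([NH:7][C@H:8](C1CCC1)[CH:6]=[CH2:1])=[O:4]`. The step drawn here, read from left to right, is a [3,3]-sigmatropic rearrangement of an allylic imidate to an amide (the Overman type).

Read the left side slowly, atom by atom. C9 carries the trichloromethyl group, a double bond to N7 and a single bond to O4. O4 is joined to C1, C1 is joined to C6, and C6 has a double bond to C8. C8 carries the cyclobutyl ring. That gives a chain of six atoms, N7, C9, O4, C1, C6 and C8, and the two ends of this chain are the atoms that meet.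

Now read the right side against it. N7-C8 forms and O4-C1 breaks. C9-O4 rises to a double bond, while N7-C9 drops to a single bond. At the other end of the chain, C1-C6 rises to a double bond, and C6-C8 drops to a single bond. C1 ends up as a methylene end, and C8 now holds N7, C6 and the cyclobutyl ring.

From here the forecaster had only reasoning to work with. It reasoned that the trichloromethyl group on C9 would make N7 a weaker nucleophile. It also reasoned that the same group would make O4 a better leaving group. The forecaster judged that the net effect of the two would be a lowering of the barrier of the shift.

For the two changing bonds, the forecaster thought that the alkyl group on C8 should stabilise positive charge building there. It expected the bond to nitrogen to trail the cleavage of O4-C1. One would then expect the forming bond to be the longer of the two at the saddle point.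

The last question was the position of the saddle point on the path. The forecaster reasoned that turning an imidate into an amide should make the step clearly downhill. It judged that the two bond changes should be comparably advanced in geometric terms. The forecaster concluded that the saddle point should stand in the middle of the path.

Now we can open the calculation and take these questions in turn. For the energies, the setting, unless another is named: free energy (harmonic, 1 atm), M06-2X/def2-TZVP//B3LYP-D3(BJ)/def2-SVP, the gas phase, with a barrier measured from the minimum at the reactant end of the path. This step's numbers are for its chair transition state. The step as a whole comes with a reaction energy that comes to -15.7 kcal/mol between the minima at the two ends of the path, in free energy (harmonic, 1 atm) at M06-2X/def2-TZVP//B3LYP-D3(BJ)/def2-SVP in the gas phase.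

Next comes the climb, which we can follow across several methods. In the calculation, keeping the structures of the saddle point and of the minima on both sides as B3LYP-D3(BJ)/def2-SVP gave them, the barrier in free energy (harmonic, 1 atm) above the minimum at the reactant end of the path in the gas phase is 27.9 kcal/mol at B3LYP-D3(BJ)/def2-SVP, 25.9 kcal/mol at B3LYP-D3(BJ)/6-31G(d), 35.0 kcal/mol at M06-2X/6-31G(d), 34.7 kcal/mol at ωB97X-D/def2-SVP and 34.8 kcal/mol at M06-2X/def2-TZVP. The blind forecast of 27.5 kcal/mol for the barrier in free energy (harmonic, 1 atm) above the minimum at the reactant end of the path at M06-2X/def2-TZVP//B3LYP-D3(BJ)/def2-SVP in the gas phase was 7.3 kcal/mol too low.

Let us look at the saddle point itself. The optimised structure has a single imaginary frequency of 365i cm-1. Of the stretching of the two forming and breaking bonds in the imaginary mode, O4-C1 makes up 58%.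

Take the breaking bond, with an O4-C1 distance of 1.43 Å at the reactant end of the path and an O4-C1 distance of 1.99 Å at the transition state. The forecast of 1.98 Å for O4-C1 was 0.01 Å too short, which counts as a hit.

The forming bond is the next one to look at, with an N7-C8 distance of 2.24 Å and an N7-C8 distance of 1.47 Å at the product end of the path. The blind forecast of 2.15 Å for N7-C8 at the transition state was 0.09 Å too short, which counts as a hit.

Lengths are one ruler, and bond orders are another. Here, the bond orders are of Wiberg's kind, in the IAO basis and the charges are IAO charges, at B3LYP-D3(BJ)/def2-SVP. The saddle point has a bond order of 0.26 for N7-C8 at the transition state and a bond order of 0.36 for O4-C1. Along the rest of the chain, the same structure has a bond order of 1.40 for C9-O4 and a bond order of 1.57 for N7-C9. It also has a bond order of 1.44 for C1-C6 and a bond order of 1.47 for C6-C8.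

How far has each of the two main bonds travelled? N7-C8 has covered 28% of the way to its product bond order, and O4-C1 has covered 61% of the way to its product bond order. At the transition state, O4-C1 is further along than N7-C8. The two forming and breaking bonds have made 44% of their change in bond order on average at the transition state.

On where the saddle point stands along the path, the blind forecast that the transition state would be central holds: the saddle point is central.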